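Look at what the forecaster could see: the drawn structures, the bonds that change and the question asked. It could see no number from the calculation. You get the same view: `N(C)(C(C[C@H](CCCCN)[N:4](CCC[CH2:5][Br:6])C)=O)[C@@H]1CNC(NC(=O)N)=NC1=O>>C1CC[CH2:5][N+:4]1([C@@H](CCCCN)CC(N([C@H]1C(N=C(NC1)NC(N)=O)=O)C)=O)C.[Br-:6]`. The step is a displacement of bromide by an amine of the same chain, which closes a ring. On the left, N4 carries a methyl group, a branched carbon and a chain of four carbons ending in C5, and C5 bears Br6. The drawn product holds a five-membered ring and a formal positive charge, next to a bromide anion. N4-C5 forms and C5-Br6 breaks.

What barrier would you guess from that? The forecaster reasoned that a neutral molecule gives a cation and an anion, and that nothing in the gas phase would shelter the developing charge. The forecaster argued that this would raise the barrier. It expected bromide as a good leaving group, an open primary carbon and a strong amine nucleophile to lower it again. The forecaster thought that the amine and urea groups could fold toward the departing bromide and trim the barrier. And the geometry? The forecaster pictured a late transition state, and it inferred that the carbon-bromine bond would be stretched well beyond its normal length. It expected N4-C5 to be fairly short with the ring constraint keeping it compact.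

Now to the calculation. Both geometries and energies are those of OrbMol v2, which is a neural network potential. The scale is gas-phase electronic energy, from the reactant-side minimum.

How high is the climb? The calculation finds a barrier that comes to 19.2 kcal/mol. The blind forecast of 23.0 kcal/mol for the barrier ended up 3.8 kcal/mol too high. And the balance of the step as drawn? Here you find a reaction energy of -16.9 kcal/mol between the two end minima, where the products remain together as an ion pair. The path began from a single starting conformer.

Now the two changing bonds. Wiberg bond orders were taken from GFN2-xTB. The transition state carries N4-C5 with a bond order of 0.29 at the saddle and C5-Br6 with a bond order of 0.58. These bond orders put the transition state earlier than the forecaster pictured.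

What do the lengths say? For the forming bond, the optimised structures show N4-C5 measuring 1.52 Å at the product end and N4-C5 at 2.13 Å at the transition state. The forecast of 2.05 Å for N4-C5 proved 0.08 Å too short. For the breaking bond, you read C5-Br6 at 1.96 Å at the reactant end of the path and C5-Br6 at 2.45 Å in the transition structure. The forecast of 2.55 Å for C5-Br6 was 0.10 Å too long. The potential was trained to match ωB97M-V with def2-TZVPD.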